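`CCC(=O)[C:6]1=[CH:5][C@@H:8](OC)[C:7]1=O`

Four bonds are at stake in this step, C7-C8, C7-C6, C5-C8 and C6-C5, and the reaction as drawn carries their labels: `CCC(=O)[C:6]1=[CH:5][C@@H:8](OC)[C:7]1=O>>CCC(=O)[C:6](/[CH:5]=[CH:8]/OC)=[C:7]=O`.

On the left stands a four-membered ring of C5, C6, C7 and C8. C7 is the ring carbonyl carbon, C8 bears the methoxy group and C6 bears the propanoyl group. C7-C8 breaks, and the ring is open. C7-C6 rises to a double bond, and C7 keeps its oxygen, so on the right this carbon has a double bond on each side. C5-C8 rises to a double bond. C6-C5 drops to a single bond. One bond breaks, none forms, and the other three change their order. C8 is a stereocentre on the left and an alkene carbon on the right, with the methoxy group drawn trans to C6.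

The step drawn here, read from left to right, is an electrocyclic ring opening of a cyclobutenone to a vinylketene.

The structures of both sides and of the saddle point between them were optimised at B3LYP-D3(BJ)/def2-SVP. Every other level met below is a single point on those optimised structures. The first question belongs to the geometry's own level: how high is the saddle point above the closed ring, and where does the open chain lie against it?

What follows is electronic energy at B3LYP-D3(BJ)/def2-SVP in the gas phase wherever nothing else is named, with each barrier counted from the reactant at its lowest located minimum. The climb from the ring to the saddle point comes out as a barrier of 19.6 kcal/mol in electronic energy above the reactant at its lowest located minimum at B3LYP-D3(BJ)/def2-SVP in the gas phase. For the two sides the calculation has a reaction energy of -13.9 kcal/mol in electronic energy between the separate, relaxed molecules of the two sides at B3LYP-D3(BJ)/def2-SVP in the gas phase.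

What do these structures give at the next level, which keeps the basis set?

The saddle point now stands at a barrier of 20.0 kcal/mol in electronic energy above the reactant at its lowest located minimum at B3LYP/def2-SVP//B3LYP-D3(BJ)/def2-SVP in the gas phase. Between the two sides the calculation places a reaction energy of -13.5 kcal/mol in electronic energy between the separate, relaxed molecules of the two sides at B3LYP/def2-SVP//B3LYP-D3(BJ)/def2-SVP in the gas phase. In electronic energy in the gas phase, the change from B3LYP-D3(BJ)/def2-SVP to B3LYP/def2-SVP//B3LYP-D3(BJ)/def2-SVP moves the barrier, counted from the reactant at its lowest located minimum, by 0.4 kcal/mol, which counts as about the same.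

Next the basis set changes. What are the two numbers with this basis set?

The ring and the saddle point are separated by a barrier of 20.0 kcal/mol in electronic energy above the reactant at its lowest located minimum at B3LYP-D3(BJ)/6-31G(d)//B3LYP-D3(BJ)/def2-SVP in the gas phase. The open chain and the ring are separated by a reaction energy of -11.9 kcal/mol in electronic energy between the separate, relaxed molecules of the two sides at B3LYP-D3(BJ)/6-31G(d)//B3LYP-D3(BJ)/def2-SVP in the gas phase. In electronic energy in the gas phase, the change from B3LYP-D3(BJ)/def2-SVP to B3LYP-D3(BJ)/6-31G(d)//B3LYP-D3(BJ)/def2-SVP moves the barrier, counted from the reactant at its lowest located minimum, by 0.4 kcal/mol, which counts as about the same.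

One level remains, which differs from the geometry's own level in functional and in basis set at once. What does it give for this saddle point?

The single point on the saddle point and the minima yields a barrier of 22.7 kcal/mol in electronic energy above the reactant at its lowest located minimum at M06-2X/def2-TZVP//B3LYP-D3(BJ)/def2-SVP in the gas phase. For the two sides it yields a reaction energy of -12.7 kcal/mol in electronic energy between the separate, relaxed molecules of the two sides at M06-2X/def2-TZVP//B3LYP-D3(BJ)/def2-SVP in the gas phase. In electronic energy in the gas phase, the change from B3LYP-D3(BJ)/def2-SVP to M06-2X/def2-TZVP//B3LYP-D3(BJ)/def2-SVP raises the barrier, counted from the reactant at its lowest located minimum, by 3.1 kcal/mol.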